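`CC[N+:5]([BH-:7](C)C)=[C:8](C)C>>CC[N:5]([B:7](C)C)[CH:8](C)C`

`C[BH-:7](C)[N+:5](C(F)F)=[C:8](C)C>>C[B:7](C)[N:5](C(F)F)[CH:8](C)C`

The two reactions drawn here belong to one class: read from left to right, each is a hydride shift from boron to carbon in the Lewis adduct of a borane and an imine.

The two structures differ at one position: N5 bears an ethyl group in the ethyl member and a difluoromethyl group in the difluoromethyl member. All else in the two reactants is drawn alike. In each, N5 carries a formal positive charge and is double-bonded to C8, which holds two methyl groups. N5 is also singly bonded to B7, which carries a formal negative charge, two methyl groups and the hydrogen H7. In both members, H7-C8 forms and B7-H7 breaks, so H7 leaves the boron and ends on the carbon. C8-N5 drops to a single bond, and the drawing of each product shows no formal charges. The changed group sits next to the reacting atoms: it is attached to N5, and N5 is bonded to both B7 and C8, the two atoms that exchange H7. N5 itself belongs to neither the bond that forms nor the bond that breaks. In each product, C8 carries the former H7 as well as its two methyl groups, B7 has three bonds, to N5 and its two methyl groups, and N5 has three single bonds, to B7, to C8 and to the ethyl or difluoromethyl group.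

The numbers compared are electronic energies at B3LYP-D3(BJ)/def2-SVP; for either member a barrier is the height above the reactant at its lowest located minimum; no structure is optimised anew in the solvent model: the geometries are the gas-phase ones; at 1.0 kcal/mol or less a gap counts as too close to call.

The ethyl member comes to a barrier of 25.6 kcal/mol in the gas phase, the difluoromethyl member to one of 20.7 kcal/mol; the gap is 4.9 kcal/mol, and the lower barrier is the difluoromethyl member's.

In a conductor-like polarizable continuum model of toluene, the ethyl member has a barrier of 26.7 kcal/mol and the difluoromethyl member one of 21.4 kcal/mol: the difluoromethyl member has the lower barrier, by 5.3 kcal/mol.

From the gas phase to the conductor-like model of toluene the ethyl member's barrier moves by +1.1 kcal/mol and the difluoromethyl member's by +0.7 kcal/mol; taken as the difluoromethyl member's barrier less the ethyl member's, the gap is -4.9 kcal/mol in the gas phase and -5.3 kcal/mol in the conductor-like model of toluene, a move of 0.4 kcal/mol.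

Over 115 counted pairs, made of 80 reactions of this class, a single barrier moves by a median of 1.4 kcal/mol, the gap of a pair by a median of 0.3 kcal/mol, signs left aside; eight of ten gaps stay within 0.6 kcal/mol; the order that is called in the gas phase, in 75 pairs, stands in the conductor-like model of toluene in 71, is turned round in none and is too close to call in 4; this pair is among those counted.

For a further pair of this class, the estimate of the gap in the conductor-like model of toluene is the gap in the gas phase, to within 0.6 kcal/mol in eight cases of ten; a single barrier is another matter: its median move, 1.4 kcal/mol, is at least twice the gap's, 0.3 kcal/mol; what is counted is what the change of medium does to a pair's gap, not the error of the continuum model.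

The gap of this pair moves by 0.4 kcal/mol, which lies within the 0.6 kcal/mol that covers eight cases of ten; the difluoromethyl member has the lower barrier in the gas phase and in the conductor-like model of toluene alike: the order holds.

How often such an estimate holds was counted on some computed cases of the class; for further cases it may hold less often.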